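Two new bonds have to be made in `c1ccc([C:5]#[N+:2][CH2-:8])cc1.FC(F)(F)OC[C:6]#[CH:9]>>FC(F)(F)OC[C:6]1=[CH:9][CH2:8][N:2]=[C:5]1c1ccccc1`: C5-C6 and C8-C9. The step drawn here, read from left to right, is a 1,3-dipolar cycloaddition of a nitrile ylide to an alkyne.

The nitrile ylide `[CH2-:8][N+:2]#[C:5]c1ccccc1` offers a chain of three atoms: C5, N2 and C8. As drawn, C5 is joined to N2 by a triple bond and carries a phenyl ring. N2 bears the formal positive charge. C8 is a methylene end with two hydrogens and the formal negative charge, and a single bond joins it to N2. The alkyne `[CH:9]#[C:6]COC(F)(F)F` offers two atoms, C6 and C9, joined by the triple bond C6-C9. C9 is the terminal carbon and carries one hydrogen. C6 is the internal carbon and carries a methylene group, whose oxygen in turn bears a trifluoromethyl group.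

The labels pair the ends of the two units: C5 bonds to C6, and C8 bonds to C9. The product `FC(F)(F)OC[C:6]1=[CH:9][CH2:8][N:2]=[C:5]1c1ccccc1` holds a five-membered ring of four carbons and one nitrogen. Going round this ring, the atoms run C5, C6, C9, C8, N2 and back to C5. The phenyl ring stays on C5 and the side chain stays on C6, and the new bond C5-C6 joins these two substituted ring atoms. The new bond C8-C9 links the methylene carbon to the carbon with the single hydrogen. In the product C8 still has two hydrogens and C9 still has one.

The drawing marks no bond as broken. Every atom of the two reactants stands in the product, and no hydrogen changes its place. C6-C9 is drawn as a triple bond in the alkyne and as a double bond in the ring. The link between N2 and the phenyl-bearing carbon is drawn triple in the ylide and double in the ring. C8-N2 is drawn single on both sides of the arrow. In the product the neighbours of C6 are C5, C9 and the methylene carbon of the side chain. The phenyl ring and the trifluoromethyl group pass through the step unchanged as drawn.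

Counted from the complex of the two partners, the energies are electronic, at B3LYP-D3(BJ)/def2-SVP in the gas phase; how far a bond has come is measured by the share made of its change in Wiberg bond order from end to end of the path. This step's barrier is 6.8 kcal/mol and its reaction energy -89.0 kcal/mol. At the saddle point C5-C6 measures 2.53 Å (bond order 0.18) and C8-C9 measures 2.41 Å (bond order 0.22). On the mean the two forming bonds have come 19% of their way at the saddle point; the 207 steps of its class computed alike show a median of 19%, eight of ten between 16% and 20%: this step lies at that median. Of these steps the half with a reaction energy of -86.8 kcal/mol or under has its saddle points at a median of 18%, the other half at 19%: within a point of each other: in this class the two halves do not part; this step is of the more downhill half. Beside two other classes computed alike, from the most downhill on, each with its median reaction energy and the median of how far the bonds have come at its saddle points: this step's own class, 207 steps: -86.8 kcal/mol, 19%; 170 steps of the kind a loss of carbon dioxide from a beta-lactone ([2+2] cycloreversion to an alkene): -14.9 kcal/mol, 59%; 709 steps of the kind an electrocyclic ring opening of a cyclobutenone to a vinylketene: -1.0 kcal/mol, 59%. In this step's class the bonds have come within 3 points of the class's median in eight of ten or more of the steps: so much to allow for on a next step of the class.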